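The forecaster could see structures and nothing of the numbers. The reactant is `COc1cccc([C@:4]2(C)[CH2:1][C:7](=O)[O:5]2)c1`. The products are `C=C(C)c1cccc(OC)c1` and `O=C=O`. It also knew which bonds change, the level and the medium. It could not see any energy, length, bond order or charge.

I read the drawing first. The reactant has a four-membered ring. Its atoms are C4, C1, C7 and O5. C4 carries a methyl group and an aryl ring with a methoxy group. C1 is a methylene. C7 carries the carbonyl oxygen. Two bonds break: C1-C7 and C4-O5. Then C1-C4 rises to a double bond, and O5-C7 rises to a double bond. That gives the alkene and carbon dioxide.

Now I follow the forecaster's reasoning. The forecaster reasoned that a positive charge developing at C4 would be stabilized by the methyl group and by the aryl ring. The forecaster thought that C1 would have no such help. It expected C4-O5 to be already long at the saddle point. It expected C1-C7 to be only moderately stretched there. The forecaster concluded that one long bond and one moderately stretched bond would place the geometry roughly midway between reactant and products. The forecaster argued that cleaving two bonds in one step would cost energy. It expected the opening of the ring and the stable carbon dioxide to pay part of that back. It guessed one figure for the barrier from that balance.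

Now the calculation. I locate the saddle point. It has a single imaginary frequency of 620i cm-1. I look at what that mode does. C1-C7 makes up 60% of the stretching of the two breaking bonds in the imaginary mode, and C4-O5 makes up 40% of the stretching of the two breaking bonds in the imaginary mode.

I take C1-C7. The path has C1-C7 at 1.52 Å at the reactant end of the path, and the saddle point has C1-C7 at 1.68 Å at the transition state. The forecast of 1.85 Å for C1-C7 is 0.17 Å longer than the calculated value.

Now C4-O5. Here the path has C4-O5 at 1.48 Å at the reactant end of the path, and the saddle point has C4-O5 at 2.29 Å at the transition state. On that distance, the forecast of 2.15 Å for C4-O5 is 0.14 Å shorter than the calculated value and counts as a hit.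

Lengths alone are not enough for me. I need a measure of bonding. Charges are IAO charges and bond orders are Wiberg bond orders in the IAO basis, at B3LYP-D3(BJ)/def2-SVP. The saddle point carries C1-C7 with a bond order of 0.69 at the transition state and C4-O5 with a bond order of 0.14. The other two bonds of the ring carry C1-C4 with a bond order of 1.15 and O5-C7 with a bond order of 1.48.

How far have the breaking bonds come? C1-C7 has covered 27% of the way to its product bond order, while C4-O5 has covered 84% of the way to its product bond order. The two breaking bonds have made 55% of their change in bond order on average. Where does that put the saddle point? The blind forecast that the transition state would be central holds: the saddle point is central.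

I settle the sequence next. Along the path C4-O5 changes before C1-C7. Along the path the bonds change in one stage.

Then the charges, atom by atom, each at both points. For O5 the calculation has O5 with a charge of -0.38 e at the reactant end of the path, then O5 with a charge of -0.55 e at the transition state. For C4 it has C4 with a charge of 0.24 e at the reactant end of the path, then C4 with a charge of 0.25 e at the transition state. For C7 it has C7 with a charge of 0.53 e at the reactant end of the path, then C7 with a charge of 0.55 e at the transition state. For C1 it has C1 with a charge of -0.33 e at the reactant end of the path, then C1 with a charge of -0.36 e at the transition state.

I have left the energy for the end. Unless something else is named, an energy here is an electronic energy at ωB97M-V/def2-TZVP on geometries from B3LYP-D3(BJ)/def2-SVP in the gas phase, and a barrier is counted from the reactant at its lowest located minimum. The balance of the whole step stands at a reaction energy of -6.2 kcal/mol in electronic energy between the separate, relaxed molecules of the two sides at ωB97M-V/def2-TZVP//B3LYP-D3(BJ)/def2-SVP in the gas phase.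

Now the climb. I begin with a barrier of 30.1 kcal/mol in electronic energy above the reactant at its lowest located minimum at B3LYP-D3(BJ)/def2-SVP in the gas phase. Continuum models come next. Going from the gas phase to a conductor-like polarizable continuum model of toluene at B3LYP-D3(BJ)/def2-SVP, in electronic energy, lowers the barrier, counted from the reactant at its lowest located minimum, by 3.4 kcal/mol. Going from the gas phase to a conductor-like polarizable continuum model of acetonitrile at B3LYP-D3(BJ)/def2-SVP, in electronic energy, lowers the barrier, counted from the reactant at its lowest located minimum, by 6.5 kcal/mol.

I drop the continuum again and change the functional. One more figure is a barrier of 30.6 kcal/mol in electronic energy above the reactant at its lowest located minimum at B3LYP/6-31G(d)//B3LYP-D3(BJ)/def2-SVP in the gas phase. Another functional gives a barrier of 36.7 kcal/mol in electronic energy above the reactant at its lowest located minimum at M06-2X/def2-TZVP//B3LYP-D3(BJ)/def2-SVP in the gas phase. The figure I commit to is a barrier of 36.6 kcal/mol in electronic energy above the reactant at its lowest located minimum at ωB97M-V/def2-TZVP//B3LYP-D3(BJ)/def2-SVP in the gas phase. The blind forecast of 33.0 kcal/mol for the barrier in electronic energy above the reactant at its lowest located minimum at ωB97M-V/def2-TZVP//B3LYP-D3(BJ)/def2-SVP in the gas phase lies 3.6 kcal/mol under the calculated value.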